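Faced with `c1ccc2c(c1)OC[C@@](OC[CH:1]=[CH2:8])(C1=NCCN1)O2.C1CCC([C:7]#[N+:5][O-:4])CC1>>c1ccc2c(c1)OC[C@@](OC[C@@H:1]1[CH2:8][C:7](C3CCCCC3)=[N:5][O:4]1)(C1=NCCN1)O2`, the forecaster judged the alkene essentially unactivated. This is a cycloaddition of a nitrile oxide to a terminal alkene. C8 is the terminal methylene carbon of the substrate, and C1 carries the methylene of the allyl ether. The ether oxygen stands on a ring carbon that also bears the imidazoline ring. The cyclohexyl nitrile oxide bears its cyclohexyl ring on C7, C7 is triply bonded to N5, and N5 is bonded to O4. C8-C7 and C1-O4 are the new bonds, and C7, N5, O4, C1 and C8 make up the ring they close.

The forecaster reasoned that the methylene beside the double bond would leave the ether oxygen only a weak inductive pull and no real conjugation. It judged the cyclohexyl group mildly donating and expected it to add little hindrance at C7. The forecaster thought the acetal centre and the imidazoline ring remote from the forming bonds. It reasoned that in the gas phase the large substrate could gain dispersion and weak polar contact with the incoming cyclohexyl group. The imidazoline nitrogen could add a weak attraction. The forecaster argued that an electronic energy counted from separated molecules would carry no entropy penalty, so that this contact should bring the barrier below that of the smallest model systems. It expected the addition to need substantial bending of the linear dipole. The forecaster reasoned that C8-C7 would be the shorter forming bond because the C8-C7 interaction should dominate the orbital overlap and the terminal carbon should be unhindered. It expected C1-O4 to be longer, partly from the geometry of the bent dipole termini and partly from the substitution at C1.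

Behind the energies and geometries stands a neural network potential, OrbMol v2. The potential aims to copy ωB97M-V with def2-TZVPD. A small network trained on similar steps at the potential's target DFT level corrected geometries and energies alike. Barriers are counted from the separate molecules, as gas-phase electronic energy. The climb to the transition state comes out as a 5.7 kcal/mol barrier. The blind forecast of 12.0 kcal/mol for the barrier turned out 6.3 kcal/mol too high. For the whole step the computation returns an energy of reaction of -57.0 kcal/mol, between the separated, relaxed molecules of both sides. The new ring closes with C8-C7 measuring 1.50 Å at the end of the path and C1-O4 at 1.44 Å at the path's end. A single starting conformer lies behind the barrier.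

How far have the bonds changed at the saddle point? The charges and the Wiberg bond orders come from GFN2-xTB. As drawn, C8-C1 drops to a single bond, and C7-N5 is a triple bond in the reactant and a double bond in the product. The new bonds show a bond order of 0.27 for C8-C7 in the transition state and a bond order of 0.18 for C1-O4. The optimised structure also has a bond order of 1.70 for C8-C1, a bond order of 2.13 for C7-N5 and a bond order of 1.32 for N5-O4. The substrate has given up electron density at the transition state, and the cyclohexyl nitrile oxide has taken up electron density at the transition state.

The saddle-point geometry has C8-C7 of length 2.14 Å at the saddle point. The guess of 2.23 Å for C8-C7 proved 0.09 Å too long. For the carbon-oxygen bond the same geometry has C1-O4 of length 2.32 Å in the transition structure. The guess of 2.38 Å for C1-O4 turned out 0.06 Å too long. A hydrogen bond that is not drawn joins a hydrogen on nitrogen of the substrate to O4 at the start and at the transition state.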